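Read as drawn, the ethyl member of this pair is `COC(=O)[N-:8]/[N+:7](C)=[N:2]/C.CC[C:9]#[CH:5]>>CC[C:9]1=[CH:5][N:8](C(=O)OC)[N:7](C)[N:2]1C`. The nitrogen partner `C/[N:2]=[N+:7](\C)[N-:8]C(=O)OC` carries a methyl group on N2, a methyl group on N7 and a methoxycarbonyl group on N8, with a formal negative charge on N8 and a formal positive charge on N7. The alkyne `[CH:5]#[C:9]CC` has a hydrogen on C5 and the ethyl group on C9. In the other member the alkyne is `[CH:5]#[C:9]COC`, with a methoxymethyl group on C9 and its oxygen one carbon removed from that atom. The change therefore sits directly on an atom that gains a bond. N2-C9 and N8-C5 form, and a ring of five atoms closes in the product `CC[C:9]1=[CH:5][N:8](C(=O)OC)[N:7](C)[N:2]1C`. C9-C5 drops to a double bond and N2-N7 drops to a single bond.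

The forecaster reasoned that the nitrogen partner would be nucleophilic in character and that the rate should depend mainly on how accessible the empty orbitals of the alkyne would be. An ethyl group was expected to act as a mild donor and to raise the energy of the empty orbital slightly. In the forecaster's view the oxygen of a methoxymethyl group would withdraw electron density through the bonds, lower that orbital and polarize the triple bond toward attack at C9 by N2, though this last point is probably mistaken, since such withdrawal tends to draw the π electrons toward C9 and away from the terminal carbon C5. The forecaster thought that the ether oxygen might also offer a weak contact to the methyl hydrogens on N2. The forecaster concluded that the methoxymethyl alkyne would have the lower barrier, and it guessed how wide the gap would be.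

The level is ωB97M-V/def2-TZVP//B3LYP-D3(BJ)/def2-SVP in the gas phase and the energies are given in electronic energy, unless something else is named; a barrier is counted from the separated molecules. On the direction of the effect, the blind forecast that the methoxymethyl member would have the lower barrier holds: the barrier in electronic energy above the separated molecules at ωB97M-V/def2-TZVP//B3LYP-D3(BJ)/def2-SVP in the gas phase for the methoxymethyl member, 10.9 kcal/mol, is lower than that for the ethyl member, 12.2 kcal/mol. The blind forecast of 1.2 kcal/mol for the gap by which the methoxymethyl member would lie below the other, both barriers taken in electronic energy above the separated molecules at ωB97M-V/def2-TZVP//B3LYP-D3(BJ)/def2-SVP in the gas phase, came out 0.1 kcal/mol too small, which counts as a hit. Read from the one member to the other, the barrier in electronic energy above the separated molecules at ωB97M-V/def2-TZVP//B3LYP-D3(BJ)/def2-SVP in the gas phase of the ethyl member lies 1.3 kcal/mol above that of the methoxymethyl member.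

The transition states come next. For what is said of them, the charges are IAO charges and the bond orders are of Wiberg's kind, in the IAO basis, at B3LYP-D3(BJ)/def2-SVP. In each member the reacting atoms form a ring of five atoms at this point, and the transition state is early in both members. The group stands on C9. The bond to ask about next is N2-C9, and beside it N8-C5 at the terminal carbon. The two members are about the same in the share of its change in bond order that N2-C9 has made, the share of its change in bond order that N8-C5 has made, the charge on N2 and the charge on N8, all at the transition state. Within the ethyl member, at the transition state of the ethyl member, N8-C5 and N2-C9 are about equally far along.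

The alkyne carbons remain to be looked at. On C9, the atom that bears the group, the charge on C9 at the transition state of the ethyl member, -0.04 e, is more positive than that at the transition state of the methoxymethyl member, -0.07 e. The terminal carbon C5 carries -0.21 e on C5 at the transition state of the ethyl member and -0.19 e on C5 at the transition state of the methoxymethyl member.

For the step as a whole, the reaction energy in electronic energy between the separate, relaxed molecules of the two sides at ωB97M-V/def2-TZVP//B3LYP-D3(BJ)/def2-SVP in the gas phase for the methoxymethyl member, -64.3 kcal/mol, is lower than that for the ethyl member, -63.1 kcal/mol. A final comparison concerns the level that supplied the geometries: the barrier in electronic energy above the separated molecules at B3LYP-D3(BJ)/def2-SVP in the gas phase for the methoxymethyl member, 5.7 kcal/mol, is lower than that for the ethyl member, 6.8 kcal/mol.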